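`Br/[CH:4]=[CH:9]/[CH:7]=[CH2:2].c1coc(C[CH:8]=[O:5])c1`

Two bonds to make, C2-C8 and C4-O5, and none to break outright: `Br/[CH:4]=[CH:9]/[CH:7]=[CH2:2].c1coc(C[CH:8]=[O:5])c1>>Br[C@H:4]1[CH:9]=[CH:7][CH2:2][C@H:8](Cc2ccco2)[O:5]1`. Reading the labels, C4 carries the bromine at one end of the diene and C2 is the bare methylene at the other end. The aldehyde carbon C8 and its oxygen O5 make up the other partner, with a furan ring attached to C8 through a methylene. C8-O5 drops to a single bond. C9-C4 and C2-C7 each drop to a single bond, and C7-C9 rises to a double bond. Closing both new bonds gives a six-membered ring in the product, running O5, C4, C9, C7, C2, C8.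

The step drawn here, read from left to right, is a hetero-Diels-Alder reaction of a diene with a heterodienophile.

The saddle point is exo, and its reacting atoms form a ring of six atoms. The saddle point and the minima on both sides were optimised at B3LYP-D3(BJ)/def2-SVP in gas phase; every other level here is a single point on those geometries. How high is the barrier at the geometry's own level, and what do the other levels give for this saddle point? How far from that first value does each of the others lie?

From here on, unless the sentence names something else, read every energy as electronic energy at B3LYP-D3(BJ)/def2-SVP in the gas phase and every barrier as measured from the separated molecules. The geometry's own level has a barrier that comes to 18.3 kcal/mol above the separated molecules, in electronic energy at B3LYP-D3(BJ)/def2-SVP in the gas phase. Keeping the optimised structures as they stand, the first single point brings a barrier that comes to 16.9 kcal/mol above the separated molecules, in electronic energy at B3LYP-D3(BJ)/6-31G(d)//B3LYP-D3(BJ)/def2-SVP in the gas phase. The next one in line yields a barrier that comes to 20.1 kcal/mol above the separated molecules, in electronic energy at M06-2X/6-31G(d)//B3LYP-D3(BJ)/def2-SVP in the gas phase. Its partner with the other basis set yields a barrier that comes to 23.8 kcal/mol above the separated molecules, in electronic energy at M06-2X/def2-TZVP//B3LYP-D3(BJ)/def2-SVP in the gas phase. Then comes a barrier that comes to 18.6 kcal/mol above the separated molecules, in electronic energy at PBE0-D3(BJ)/def2-TZVP//B3LYP-D3(BJ)/def2-SVP in the gas phase. The list closes with a barrier that comes to 24.6 kcal/mol above the separated molecules, in electronic energy at ωB97X-D/def2-TZVP//B3LYP-D3(BJ)/def2-SVP in the gas phase.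

And the far end of the path, with the product set against the two starting molecules? The geometry's own level has a -35.1 kcal/mol reaction energy between the separate, relaxed molecules of the two sides, in electronic energy at B3LYP-D3(BJ)/def2-SVP in the gas phase. The single points, in the order used for the barriers, start with a -36.6 kcal/mol reaction energy between the separate, relaxed molecules of the two sides, in electronic energy at B3LYP-D3(BJ)/6-31G(d)//B3LYP-D3(BJ)/def2-SVP in the gas phase. Next stands a -41.2 kcal/mol reaction energy between the separate, relaxed molecules of the two sides, in electronic energy at M06-2X/6-31G(d)//B3LYP-D3(BJ)/def2-SVP in the gas phase. After that comes a -35.3 kcal/mol reaction energy between the separate, relaxed molecules of the two sides, in electronic energy at M06-2X/def2-TZVP//B3LYP-D3(BJ)/def2-SVP in the gas phase. Then there is a -38.3 kcal/mol reaction energy between the separate, relaxed molecules of the two sides, in electronic energy at PBE0-D3(BJ)/def2-TZVP//B3LYP-D3(BJ)/def2-SVP in the gas phase. The final entry is a -33.7 kcal/mol reaction energy between the separate, relaxed molecules of the two sides, in electronic energy at ωB97X-D/def2-TZVP//B3LYP-D3(BJ)/def2-SVP in the gas phase.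

Now back to the barriers, each one held against the geometry's own level. Taking the single points in the order above, from B3LYP-D3(BJ)/def2-SVP to B3LYP-D3(BJ)/6-31G(d)//B3LYP-D3(BJ)/def2-SVP the barrier, counted from the separated molecules, falls by 1.4 kcal/mol; both barriers are in electronic energy in the gas phase. For the next entry, from B3LYP-D3(BJ)/def2-SVP to M06-2X/6-31G(d)//B3LYP-D3(BJ)/def2-SVP the barrier, counted from the separated molecules, rises by 1.8 kcal/mol; both barriers are in electronic energy in the gas phase. With the basis set swapped, from B3LYP-D3(BJ)/def2-SVP to M06-2X/def2-TZVP//B3LYP-D3(BJ)/def2-SVP the barrier, counted from the separated molecules, rises by 5.5 kcal/mol; both barriers are in electronic energy in the gas phase. One entry on, from B3LYP-D3(BJ)/def2-SVP to PBE0-D3(BJ)/def2-TZVP//B3LYP-D3(BJ)/def2-SVP the barrier, counted from the separated molecules, moves by 0.3 kcal/mol: the two values count as about the same; both barriers are in electronic energy in the gas phase. And for the final entry, from B3LYP-D3(BJ)/def2-SVP to ωB97X-D/def2-TZVP//B3LYP-D3(BJ)/def2-SVP the barrier, counted from the separated molecules, rises by 6.3 kcal/mol; both barriers are in electronic energy in the gas phase.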